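To the forecaster, the structures showed a four-centre exchange in which a carbon-carbon double bond adds across a carbon-carbon single bond. The drawn structures fix the bookkeeping. In `[H]/N=[CH:9]\[CH:1]=O.C/[CH:5]=[CH:8]\N>>[H]/N=[CH:9]\[CH:5](C)[CH:8](N)[CH:1]=O` the aldehyde carbon C1 and the imine carbon C9 are joined in one reactant, while C5, which bears the methyl group, and C8, which bears the amino group, are joined by a double bond in the other. C8-C1 forms, C5-C9 forms, and C1-C9 breaks. C8-C5 drops to a single bond. The product is the open chain `[H]/N=[CH:9]\[CH:5](C)[CH:8](N)[CH:1]=O`, in which C5 and C8 stand between C9 and C1.

The forecaster reasoned that the carbon remote from the amino group, C5, would be the nucleophilic end of the double bond. It reasoned that C5 would reach for C9, and that the neighbouring aldehyde group would make this imine carbon still more electrophilic. Positive character was expected to build at C8 under the support of the amino group, and C8 should then be captured by C1 while the old single bond gives up its electron pair. On the geometry, the forecaster concluded that the C5-C9 contact would be the shorter and more advanced of the two new bonds, and that the C8-C1 contact would be the longer one. On the energy, the forecaster argued that cutting a weakly activated carbon-carbon single bond through a ring of four carbons should be costly, and it expected a barrier above that of ordinary additions of such a double bond to an imine. The forecaster judged that the saddle point would be central, since two bonds would be forming while one would be only partly broken.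

For what follows the two molecules need names: partner A is `[H]/N=[CH:9]\[CH:1]=O`, which bears C1 and C9, and partner B is `C/[CH:5]=[CH:8]\N`, which bears C5 and C8. At the optimised saddle point the reacting atoms C1, C9, C5 and C8 form a ring of four atoms, and the structure has a single imaginary frequency of 1008i cm-1. The bond from the amino-bearing carbon to the aldehyde carbon comes up as C8-C1 at 1.69 Å at the transition state, on its way to C8-C1 at 1.53 Å at the product end of the path. The blind forecast of 2.25 Å for C8-C1 at the transition state was 0.56 Å too long. The other new bond, from the methyl-bearing carbon to the imine carbon, appears as C5-C9 at 2.21 Å, against C5-C9 at 1.52 Å at the product end of the path. For this contact, the blind forecast of 2.05 Å for C5-C9 at the transition state was 0.16 Å too short. The bond that is given up starts as C1-C9 at 1.50 Å at the reactant end of the path and stands as C1-C9 at 1.80 Å at the transition state.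

How far has each bond come in terms of electrons? A convention is needed here: the bond orders are of Wiberg's kind, in the IAO basis and the charges are IAO charges, at B3LYP-D3(BJ)/def2-SVP. By this count C8-C1 has covered 69% of the way to its product bond order at the transition state, and C5-C9 has covered 25% of the way to its product bond order. For the breaking bond, C1-C9 has covered 41% of the way to its product bond order. Over all of them, the three forming and breaking bonds have made 45% of their change in bond order on average. As to the position of the saddle point on the path, the blind forecast that the transition state would be central holds: this is a central transition state.

Charge moves between the molecules as well: partner B has given up 0.29 e of charge at the transition state. The frontier orbitals show which pairing lies closest, because the gap from the HOMO of partner B to the LUMO of partner A at B3LYP-D3(BJ)/def2-SVP, 2.6 eV, is smaller than the gap from the HOMO of partner A to the LUMO of partner B at B3LYP-D3(BJ)/def2-SVP, 8.7 eV.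

The remaining question is the height of the barrier, and it needs its own convention: unless something else is named, an energy here is an electronic energy at ωB97M-V/def2-TZVP on geometries from B3LYP-D3(BJ)/def2-SVP in the gas phase, and a barrier is counted from the separated molecules. Splitting the climb into parts, the calculation finds that the electronic distortion energy of partner A at B3LYP-D3(BJ)/def2-SVP in the gas phase, 48.0 kcal/mol, is larger than that of partner B, 15.5 kcal/mol. Set against these two costs is an electronic interaction energy of -4.0 kcal/mol between the two distorted partners at the transition state at B3LYP-D3(BJ)/def2-SVP in the gas phase. On the level of the geometries the result is a barrier in electronic energy above the separated molecules at B3LYP-D3(BJ)/def2-SVP in the gas phase that comes to 59.4 kcal/mol. The refined single-point energies yield a barrier in electronic energy above the separated molecules at ωB97M-V/def2-TZVP//B3LYP-D3(BJ)/def2-SVP in the gas phase that comes to 61.9 kcal/mol. Against that value, the blind forecast of 48.0 kcal/mol for the barrier in electronic energy above the separated molecules at ωB97M-V/def2-TZVP//B3LYP-D3(BJ)/def2-SVP in the gas phase was 13.9 kcal/mol too low.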